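`CO[C:3]1=[N:9][CH2:4][CH2:5]1`

How much energy does it take to break C5-C4 in this four-membered ring?

The step as drawn is `CO[C:3]1=[N:9][CH2:4][CH2:5]1>>CO[C:3]([N:9]=[CH2:4])=[CH2:5]`.

As drawn, from left to right, this step is a four-electron ring opening of a 1-azetine.

What must change between the two structures? The ring holds C3, N9, C4 and C5. C3 carries the methoxy group and is doubly bonded to N9, while C4 and C5 are both methylene carbons. On the right of the arrow the ring is gone, and C3 bears the methoxy group, N9 and a methylene end. C5-C4 breaks. C5-C3 rises to a double bond, N9-C4 rises to a double bond, and C3-N9 drops to a single bond. One bond breaks, and no pair of separate atoms becomes newly bonded.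

How long is the breaking bond at the saddle point? The optimised structures have C5-C4 measuring 1.56 Å at the reactant end of the path and C5-C4 measuring 2.17 Å at the transition state.

How far has each bond changed there? Charges are IAO charges and bond orders are Wiberg bond orders in the IAO basis, at B3LYP-D3(BJ)/def2-SVP. The breaking bond shows a bond order of 0.58 for C5-C4 at the transition state, and C5-C4 has made 45% of its change in bond order. The other three stand at a bond order of 1.29 for C5-C3, a bond order of 1.37 for N9-C4 and a bond order of 1.45 for C3-N9. The transition state is central, and the path has a single stage.

Do the two methylene carbons share the electrons of the breaking bond evenly? The calculation places -0.30 e on C5 at the reactant end of the path and -0.39 e on C5 at the transition state. Its neighbour across the breaking bond has -0.11 e on C4 at the reactant end of the path and -0.08 e on C4 at the transition state.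

How high is the climb to this saddle point? Unless something else is named, an energy here is an electronic energy with zero-point energy at ωB97M-V/def2-TZVP on geometries from B3LYP-D3(BJ)/def2-SVP in the gas phase, and a barrier is counted from the minimum at the reactant end of the path. With the saddle point and the minima on both sides kept as optimised at B3LYP-D3(BJ)/def2-SVP, the barrier in electronic energy with zero-point energy above the minimum at the reactant end of the path in the gas phase comes to 35.2 kcal/mol at B3LYP-D3(BJ)/def2-SVP, 39.0 kcal/mol at PBE0-D3(BJ)/def2-SVP, 38.1 kcal/mol at PBE0-D3(BJ)/def2-TZVP, 40.0 kcal/mol at ωB97X-D/def2-TZVP and 38.8 kcal/mol at ωB97M-V/def2-TZVP.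

Does a surrounding continuum move the barrier? Going from the gas phase to the SMD (solvation model based on density) continuum model of acetonitrile at B3LYP-D3(BJ)/def2-SVP, in electronic energy, raises the barrier, counted from the reactant at its lowest located minimum, by 2.1 kcal/mol. Going from the gas phase to a conductor-like polarizable continuum model of acetonitrile at B3LYP-D3(BJ)/def2-SVP, in electronic energy, moves the barrier, counted from the reactant at its lowest located minimum, by 0.7 kcal/mol, which counts as about the same.

Where does the step end? The path closes with an 8.3 kcal/mol reaction energy in electronic energy with zero-point energy between the minima at the two ends of the path at ωB97M-V/def2-TZVP//B3LYP-D3(BJ)/def2-SVP in the gas phase.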